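`CC(C)(CC#N)[c:8]1[n:5][s:6][c:7](=O)[o:9]1>>CC(C)(CC#N)[C:8]#[N+:5][S-:6].O=[C:7]=[O:9]`

`CCC(=O)C(C)(C)[c:8]1[n:5][s:6][c:7](=O)[o:9]1>>CCC(=O)C(C)(C)[C:8]#[N+:5][S-:6].O=[C:7]=[O:9]`

Each of the two reactions drawn here, read from left to right, is a loss of carbon dioxide from a 1,3,4-oxathiazol-2-one to a nitrile sulfide.

The single change between the two structures is one group: the cyanomethyl member carries a cyanomethyl group where the propanoyl member carries a propanoyl group. In each molecule this group stands on a saturated carbon that also bears two methyl groups, and that carbon is bonded to a ring. The ring has five members: two carbons, one nitrogen, one sulfur and one oxygen. Its atoms run C8, N5, S6, C7, O9 and back to C8, and C7 bears a carbonyl oxygen outside the ring. Neither group sits on a reacting atom or next to one: the carbon with the two methyl groups stands between the changed group and C8. In both reactions two bonds break, C8-O9 and S6-C7, and no bond forms. C7 departs with O9 and its carbonyl oxygen, and C7-O9 rises to a double bond. That fragment is carbon dioxide. The other product is the open chain of C8, N5 and S6, drawn with a triple bond C8-N5, a positive charge on N5 and a negative charge on S6; C8 keeps the carbon that bears the changed group.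

The kind of energy and the medium stay the same throughout: electronic energy, in the gas phase; a barrier means, for both members, the height above the reactant at its lowest located minimum; no structure is optimised anew for either level: the geometries are those of B3LYP-D3(BJ)/def2-SVP; gaps of 1.0 kcal/mol or less are left uncalled. At B3LYP-D3(BJ)/def2-SVP the calculation gives 33.6 kcal/mol for the cyanomethyl member and 31.9 kcal/mol for the propanoyl member, a gap of 1.7 kcal/mol with the propanoyl member as the lower. At B3LYP-D3(BJ)/def2-TZVP one finds a barrier of 32.8 kcal/mol for the cyanomethyl member and of 31.0 kcal/mol for the propanoyl member; the gap is 1.8 kcal/mol, and the lower barrier is the propanoyl member's. The cyanomethyl member's barrier moves by -0.8 kcal/mol from B3LYP-D3(BJ)/def2-SVP to B3LYP-D3(BJ)/def2-TZVP, the propanoyl member's by -0.9 kcal/mol; the propanoyl member's barrier less the cyanomethyl member's makes a gap of -1.7 kcal/mol before the change and of -1.8 kcal/mol after, a move of 0.1 kcal/mol. With 189 pairs of 157 reactions of this class counted, the median size of a barrier's move is 0.6 kcal/mol, that of a gap's move 0.2 kcal/mol; 0.4 kcal/mol or less holds for eight of ten gaps; counted over the 73 pairs whose gap is called at B3LYP-D3(BJ)/def2-SVP: the same order at B3LYP-D3(BJ)/def2-TZVP in 72, the other order in none, too close to call in 1; the count holds this pair too. For a further pair of this class, the estimate of the gap at B3LYP-D3(BJ)/def2-TZVP is the gap at B3LYP-D3(BJ)/def2-SVP, to within 0.4 kcal/mol in eight cases of ten; a single barrier is another matter: its median move, 0.6 kcal/mol, is at least twice the gap's, 0.2 kcal/mol; none of these numbers says how accurate either level is. With 0.1 kcal/mol, the move of this pair's gap lies within the 0.4 kcal/mol that eight of ten keep; the order of the two holds, with the propanoyl member the lower at B3LYP-D3(BJ)/def2-SVP as at B3LYP-D3(BJ)/def2-TZVP.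

How often such an estimate holds was counted on some computed cases of the class; for further cases it may hold less often.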